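`C[N+:8](C)([O-:6])[CH2:4]/[CH:5]=[CH:3]/C1CC1>>C[N:8](C)[O:6][C@@H:3](C1CC1)[CH:5]=[CH2:4]`

`C[N+:8](C)([O-:6])[CH2:4]/[CH:5]=[CH:3]/C=O>>C[N:8](C)[O:6][C@H:3](C=O)[CH:5]=[CH2:4]`

Read from left to right, both reactions drawn here are of one class: each is a [2,3]-Meisenheimer rearrangement of an allylic amine oxide.

One group separates the two structures: the cyclopropyl member carries a cyclopropyl group where the formyl member carries a formyl group. The cyclopropyl group is a saturated ring of three carbons; the formyl group is a carbonyl carbon bearing one hydrogen. The rest of the two reactants is the same. Each is an amine oxide: N8 has a formal positive charge and carries two methyl groups, O6 with its formal negative charge, and the methylene carbon C4. C4 is joined to C5, and C5 is double-bonded to C3. The varied group stands on C3, directly on an atom that gains a bond. In both reactions C3-O6 forms and C4-N8 breaks. C5-C4 rises to a double bond, and C3-C5 drops to a single bond. The nitrogen and the oxygen stay bonded to each other. Each product is neutral: O6 now links a dimethylamino group to C3, and C3 is a stereocentre holding hydrogen, O6, the varied group and a vinyl group made up of C5 and C4.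

Every barrier below is an electronic energy at B3LYP-D3(BJ)/def2-SVP; which barrier is the lower is said only for gaps over 1.0 kcal/mol; the two barriers have the same kind of zero: the reactant at its lowest located minimum; one set of geometries, from the gas phase, serves both media.

The barriers in the gas phase are 9.9 kcal/mol for the cyclopropyl member and 10.5 kcal/mol for the formyl member: 0.6 kcal/mol apart, and so too close to call.

In a conductor-like polarizable continuum model of acetonitrile the calculation gives 14.9 kcal/mol for the cyclopropyl member and 16.0 kcal/mol for the formyl member: the cyclopropyl member has the lower barrier, by 1.1 kcal/mol.

The change from the gas phase to the conductor-like model of acetonitrile moves the cyclopropyl member's barrier by +5.0 kcal/mol and the formyl member's by +5.5 kcal/mol; the formyl member's barrier less the cyclopropyl member's makes a gap of +0.6 kcal/mol before the change and of +1.1 kcal/mol after, a move of 0.5 kcal/mol.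

For the 128 pairs counted in this class, which 81 reactions make up, the same change of medium moves a barrier by 4.5 kcal/mol in the median and a pair's gap by 0.8 kcal/mol, sizes without sign; eight of ten gaps move by 1.3 kcal/mol or less; of the 64 pairs with a called gap in the gas phase the order is the same in the conductor-like model of acetonitrile for 56, the other way round for none and too close to call for 8; this pair is one of those counted.

Where a further pair of the class comes in, what the gap is in the gas phase serves as the estimate in the conductor-like model of acetonitrile, and eight of ten stay within 1.3 kcal/mol of that; the barriers themselves move at least twice as far: 4.5 kcal/mol in the median against 0.8 kcal/mol; these numbers are on the change of medium alone, not on how true the continuum model is.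

The gap of this pair moves by 0.5 kcal/mol, which lies within the 1.3 kcal/mol that covers eight cases of ten; in the gas phase the two are too close to call; in the conductor-like model of acetonitrile the cyclopropyl member has the lower barrier.

How often such an estimate holds was counted on some computed cases of the class; for further cases it may hold less often.

Outside that comparison, on the same geometries, the more reliable ωB97M-V/def2-TZVP gives gas-phase barriers of 20.1 kcal/mol for the cyclopropyl member and 24.4 kcal/mol for the formyl member. By those values the cyclopropyl member has the lower barrier.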